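The ring `[cH:7]1[cH:10][n:11][n:5][cH:3][n:9]1` has six atoms, three of them nitrogen. C3 stands between N5 and N9, and C10 stands between C7 and N11; each of the two carries a single hydrogen. The alkene partner is `C=CC[CH:8]=[CH2:6]` in the allyl member and `[CH2:6]=[CH2:8]` in the hydrogen member. The one difference is the group on C8: an allyl group in the first, a hydrogen in the second. C6 is a methylene end in both. In each reaction the new bonds C10-C6 and C3-C8 form, as drawn in `[cH:7]1[cH:10][n:11][n:5][cH:3][n:9]1.C=CC[CH:8]=[CH2:6]>>C=CC[C@@H:8]1[C@H:3]2[N:5]=[N:11][C@H:10]([CH:7]=[N:9]2)[CH2:6]1` and `[cH:7]1[cH:10][n:11][n:5][cH:3][n:9]1.[CH2:6]=[CH2:8]>>[CH:7]1=[N:9][C@@H:3]2[N:5]=[N:11][C@H:10]1[CH2:6][CH2:8]2`. The varied group therefore stands directly on an atom that gains a bond. A methylene links C8 to the allyl group's own double bond, and that double bond takes no part in the drawn change.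

The forecaster reasoned that the ring would act as the acceptor and the alkene as the donor. It reasoned that the allyl group should make the alkene a slightly better donor. It expected a penalty at C3-C8 against this, with C3 between two nitrogen atoms. The forecaster concluded that the donation would outweigh that penalty. It guessed that the allyl member would have the lower barrier, and it guessed a size for the gap.

Unless something else is named, an energy here is an electronic energy at ωB97M-V/def2-TZVP on geometries from B3LYP-D3(BJ)/def2-SVP in the gas phase, and a barrier is counted from the separated molecules. Concerning the order of the pair, the blind forecast that the allyl member would have the lower barrier does not hold: the barrier in electronic energy above the separated molecules at ωB97M-V/def2-TZVP//B3LYP-D3(BJ)/def2-SVP in the gas phase for the hydrogen member, 18.3 kcal/mol, is lower than that for the allyl member, 19.6 kcal/mol. The blind forecast of 1.5 kcal/mol for the gap by which the allyl member would lie below the other, both barriers taken in electronic energy above the separated molecules at ωB97M-V/def2-TZVP//B3LYP-D3(BJ)/def2-SVP in the gas phase, came out 2.8 kcal/mol too large. The barrier in electronic energy above the separated molecules at ωB97M-V/def2-TZVP//B3LYP-D3(BJ)/def2-SVP in the gas phase of the allyl member lies 1.3 kcal/mol above that of the hydrogen member.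

Now to the transition state of each member. The bond orders are of Wiberg's kind, in the IAO basis and the charges are IAO charges, at B3LYP-D3(BJ)/def2-SVP. The bonds to ask about are C3-C8, at the carbon that bears the varied group, and C10-C6, at the methylene end. C10-C6 and C3-C8 are about equally far along at the transition state of the allyl member, and at the transition state of the hydrogen member, C3-C8 and C10-C6 are about equally far along. The transition state is central in both members. The remaining quantities at the saddle point can be taken as a group. The two members are about the same in the mean share of their change in bond order that the two forming bonds have made, the charge on C10, the charge on C3, the charge on C6 and the synchronicity, all at the transition state. C8 bears the change itself, and for that atom the charge on C8 at the transition state of the hydrogen member, -0.27 e, is more negative than that at the transition state of the allyl member, -0.11 e.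

Where does each step finish? In the calculation, the reaction energy in electronic energy between the separate, relaxed molecules of the two sides at ωB97M-V/def2-TZVP//B3LYP-D3(BJ)/def2-SVP in the gas phase for the hydrogen member, -21.1 kcal/mol, and that for the allyl member, -20.4 kcal/mol, are about the same. Returning to the barriers, the barrier in electronic energy above the separated molecules at B3LYP-D3(BJ)/def2-SVP in the gas phase for the hydrogen member, 14.9 kcal/mol, and that for the allyl member, 15.7 kcal/mol, are about the same.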